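What happens to the atoms of this oxygen-bridged ring system when it comes apart, and how far can I lean on its numbers?

Start with the groups in the drawing, `COC(=O)[C:9]1=[C:8](C#N)[C@@H:1]2O[C@H:2]1[CH:4]=[CH:5]2>>COC(=O)[c:9]1[c:8](C#N)[cH:1]o[cH:2]1.[CH:5]#[CH:4]`: the methyl ester group sits on C9, next to the reacting atom C2, and the cyano group sits on C8, next to the reacting atom C1.

The step drawn here, read from left to right, is a retro-Diels-Alder loss of an alkyne from a 7-oxanorbornadiene to a furan.

The left side is one molecule, `COC(=O)[C:9]1=[C:8](C#N)[C@H:1]2[CH:5]=[CH:4][C@@H:2]1O2`. In it C1 carries one hydrogen and is bonded to the bridging oxygen, to C8 and to C5; C2 carries one hydrogen and is bonded to the same oxygen, to C9 and to C4. C4 and C5 each carry one hydrogen and share a double bond; C8 and C9 share another. The right side is two molecules: the furan `COC(=O)[c:9]1[cH:2]o[cH:1][c:8]1C#N`, with the oxygen, C1, C8, C9 and C2 in its ring, and the alkyne `[CH:5]#[CH:4]`, made of C4 and C5. C1-C5 and C2-C4 break, and no bond forms between atoms that were apart. C1-C8 rises to a double bond, C9-C2 rises to a double bond, and C8-C9 drops to a single bond. C4-C5, double on the left, is triple on the right.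

Each reaction energy is taken between the separate, relaxed molecules of the two sides; both levels are run on one set of geometries, from B3LYP-D3(BJ)/def2-SVP; the comparison is of electronic energies in the gas phase.

The reaction energy of this step is 12.7 kcal/mol at M06-2X/def2-TZVP, 16.6 kcal/mol at ωB97M-V/def2-TZVP: a shift of +3.9 kcal/mol.

For this class (242 counted steps), the shift has a median of +4.5 kcal/mol, eight of ten from +3.7 kcal/mol to +5.5 kcal/mol; among those counted, this step lies inside that span.

For a further step in this class, add 4.5 kcal/mol to its reaction energy at M06-2X/def2-TZVP to estimate the one at ωB97M-V/def2-TZVP, give or take 1.0 kcal/mol, as far as that span reaches from the median; that margin is on the change of level alone.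

For this step the rule yields 12.7 kcal/mol plus 4.5 kcal/mol, that is 17.2 kcal/mol; at ωB97M-V/def2-TZVP the calculation gives 16.6 kcal/mol; the difference, 0.6 kcal/mol, is inside the margin.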